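`CC(C)(C)c1cc[nH:6][c:5](=[O:9])c1.[OH2:4]`

The bonds to be made are H6-O4 and O9-H4, and the bonds to be broken are H6-N6 and O4-H4, in the reaction `CC(C)(C)c1cc[nH:6][c:5](=[O:9])c1.[OH2:4]>>CC(C)(C)c1cc[n:6][c:5]([OH:9])c1.[OH2:4]`. As drawn, from left to right, this step is a tautomerisation by a 1,3-proton shift over one relay molecule. Read the atoms off the drawing. On the left H6 is bonded to the ring nitrogen N6, and on the right to the water oxygen O4. On the left H4 is bonded to O4, and on the right to O9. C5-O9 drops to a single bond. The ring has six atoms on both sides, and its tert-butyl group stands untouched. The water that leaves holds H6 in place of H4.

A sceptic wants three things settled before accepting any figure for this climb. How high is the saddle point? Above what is it counted? In which kind of energy? The single word barrier hides all of these choices, and each has to be named. Throughout, the level is ωB97M-V/def2-TZVP//B3LYP-D3(BJ)/ma-def2-SVP (with p functions on hydrogen) in a conductor-like polarizable continuum model of water and the energies are given in electronic energy, unless something else is named; a barrier is counted from the separated molecules; the geometries were optimised in that medium too. On that footing the step has a barrier of 10.9 kcal/mol in electronic energy above the separated molecules at ωB97M-V/def2-TZVP//B3LYP-D3(BJ)/ma-def2-SVP (with p functions on hydrogen) in a conductor-like polarizable continuum model of water.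

Is a bare electronic energy all that has to be known? The nuclei are at rest in it, and the next question is what their zero-point motion does. With zero-point energy counted, the step has a barrier of 9.4 kcal/mol in electronic energy with zero-point energy above the separated molecules at ωB97M-V/def2-TZVP//B3LYP-D3(BJ)/ma-def2-SVP (with p functions on hydrogen) in a conductor-like polarizable continuum model of water.

The next kind is enthalpy. The enthalpy of activation is the difference in enthalpy between the saddle point and the separated molecules. Counted that way, the step shows a barrier of 8.1 kcal/mol in enthalpy above the separated molecules at ωB97M-V/def2-TZVP//B3LYP-D3(BJ)/ma-def2-SVP (with p functions on hydrogen) in a conductor-like polarizable continuum model of water. For the shift itself, at B3LYP-D3(BJ)/ma-def2-SVP (with p functions on hydrogen) in a conductor-like polarizable continuum model of water, enthalpy in place of electronic energy lowers the barrier, counted from the separated molecules, by 2.8 kcal/mol.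

Free energy is the next question, and two further choices come with it: the treatment of the low modes and the standard state. Taken harmonically, the step carries a barrier of 19.2 kcal/mol in free energy (harmonic, 1 atm) above the separated molecules at ωB97M-V/def2-TZVP//B3LYP-D3(BJ)/ma-def2-SVP (with p functions on hydrogen) in a conductor-like polarizable continuum model of water. What do the low modes do? Their treatment brings a barrier of 19.4 kcal/mol in free energy (low modes after Grimme, 1 atm) above the separated molecules at ωB97M-V/def2-TZVP//B3LYP-D3(BJ)/ma-def2-SVP (with p functions on hydrogen) in a conductor-like polarizable continuum model of water. And what does the standard state do? The harmonic route now brings a barrier of 17.3 kcal/mol in free energy (harmonic, 1 M) above the separated molecules at ωB97M-V/def2-TZVP//B3LYP-D3(BJ)/ma-def2-SVP (with p functions on hydrogen) in a conductor-like polarizable continuum model of water. The low-mode route brings a barrier of 17.5 kcal/mol in free energy (low modes after Grimme, 1 M) above the separated molecules at ωB97M-V/def2-TZVP//B3LYP-D3(BJ)/ma-def2-SVP (with p functions on hydrogen) in a conductor-like polarizable continuum model of water.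

Where does the step lead, once O9 holds the former H4 and N6 has given up H6? The step has a reaction energy of 4.2 kcal/mol in electronic energy between the minima at the two ends of the path at ωB97M-V/def2-TZVP//B3LYP-D3(BJ)/ma-def2-SVP (with p functions on hydrogen) in a conductor-like polarizable continuum model of water. The path shows a reaction energy of 5.9 kcal/mol in electronic energy between the minima at the two ends of the path at B3LYP-D3(BJ)/ma-def2-SVP (with p functions on hydrogen) in a conductor-like polarizable continuum model of water.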